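`C=C(/[C:8](O)=[C:1](\C)O)[NH:5]C`

One bond has to be made, N5-C1, a new bond between the methylamino nitrogen and the hydroxyl-bearing carbon that also holds a methyl group. One bond gives way in turn: C8-C1 drops to a single bond. Nothing is cleaved outright. The reactant is `C=C(NC)/C(O)=C(\C)O`, written with labels as `C=C(/[C:8](O)=[C:1](\C)O)[NH:5]C`. In it N5 stands on the carbon that bears the terminal methylene group, that carbon is joined to C8, and C8 is doubly bonded to C1. N5 and C1 are thus the two ends of a chain of four atoms, and joining them gives the ring drawn in the product `C=C1[C-:8](O)[C@:1](C)(O)[N@@H+:5]1C`. The drawing of the product places a positive formal charge on N5, which now has four bonds and keeps its hydrogen, and a negative formal charge on C8, which keeps its hydroxyl group. C1 has become a carbon with four single bonds: to N5, to C8, to its methyl group and to its hydroxyl group. The methylene group outside the ring is drawn unchanged. At the saddle point the reacting atoms form a ring of four atoms.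

The saddle point and the minima on both sides of it were optimised once only, and every other level named below is a single point on those structures. Two questions are open. How high is the climb to this saddle point? How much does that number move when the level is exchanged while the structures stay as they are?

The convention comes first: the level is B3LYP-D3(BJ)/def2-SVP in the gas phase and the energies are given in electronic energy, unless something else is named; a barrier is counted from the minimum at the reactant end of the path.

The shifts are taken from the level of the geometries outward, beginning with the level that keeps the same basis set. According to the calculation, in electronic energy in the gas phase, the change from B3LYP-D3(BJ)/def2-SVP to B3LYP/def2-SVP//B3LYP-D3(BJ)/def2-SVP moves the barrier, counted from the minimum at the reactant end of the path, by 0.1 kcal/mol, which counts as about the same. Next comes a level with another functional and another basis set, and the calculation gives that in electronic energy in the gas phase, the change from B3LYP-D3(BJ)/def2-SVP to M06-2X/def2-TZVP//B3LYP-D3(BJ)/def2-SVP moves the barrier, counted from the minimum at the reactant end of the path, by 0.6 kcal/mol, which counts as about the same. For the remaining level the calculation finds that in electronic energy in the gas phase, the change from B3LYP-D3(BJ)/def2-SVP to ωB97M-V/def2-TZVP//B3LYP-D3(BJ)/def2-SVP moves the barrier, counted from the minimum at the reactant end of the path, by 0.9 kcal/mol, which counts as about the same.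

With the shifts stated, the barriers themselves can be set side by side in the same order of levels. The calculation gives that, keeping the structures of the saddle point and of the minima on both sides as B3LYP-D3(BJ)/def2-SVP gave them, the barrier in electronic energy above the minimum at the reactant end of the path in the gas phase is 56.2 kcal/mol at B3LYP-D3(BJ)/def2-SVP, 56.2 kcal/mol at B3LYP/def2-SVP, 56.8 kcal/mol at M06-2X/def2-TZVP and 55.3 kcal/mol at ωB97M-V/def2-TZVP.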